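`CC[C:1](=[CH2:2])[O:3][B:5](C)C.[CH2:6]=[O:7]>>CC[C:1]([CH2:2][CH2:6][O:7][B:5](C)C)=[O:3]`

`C[B:5](C)[O:3][C:1](c1cccc(F)c1)=[CH2:2].[CH2:6]=[O:7]>>C[B:5](C)[O:7][CH2:6][CH2:2][C:1](c1cccc(F)c1)=[O:3]`

One class holds both reactions shown: taken from left to right as drawn, either one is an aldol addition of a boron enolate to an aldehyde over a ring of six in which boron passes from the enolate's oxygen to the aldehyde's.

One group separates the two reactions: the ethyl member has an ethyl group on C1, and the 3-fluorophenyl member has a 3-fluorophenyl group there. On the left-hand side of each reaction stand two molecules. One is the boron enolate, in which C1 carries a double bond to the methylene carbon C2 and a single bond to O3, and O3 is bonded to B5, which bears two methyl groups. The other is the aldehyde, with C6 double-bonded to O7. On the right-hand side stands one open-chain ketone with a dimethylboron group at its far end, the chain running from C1 through C2 and C6 to O7 and B5. Two bonds are new on that side, C2-C6 and B5-O7, and O3-B5 is gone. C1-O3 rises to a double bond, C2-C1 drops to a single bond, and O7-C6 drops to a single bond. The changed group sits directly on C1 on both sides of the arrow, on an atom whose bonds change: on the enolate's alkene carbon at the left, on the ketone's carbonyl carbon at the right. In the 3-fluorophenyl member, a ring carbon is the atom bonded to C1, and the fluorine stands further off, at the meta position of that ring.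

Structures are not part of the comparison: reactants and products are the gas-phase ones in both media; which member has the lower, that is the more negative, reaction energy is said only for differences above 1.0 kcal/mol; either member's reaction energy is a difference between the separate, relaxed molecules of the two sides: right-hand side less left-hand side; neither the kind of energy nor the level changes: each number is an electronic reaction energy at B3LYP-D3(BJ)/def2-SVP.

In the gas phase the ethyl member shows a reaction energy of -37.4 kcal/mol, the 3-fluorophenyl member one of -36.7 kcal/mol; with a difference of 0.7 kcal/mol no lower member is named.

The ethyl member's reaction energy in a conductor-like polarizable continuum model of acetonitrile amounts to -37.1 kcal/mol, the 3-fluorophenyl member's to -36.0 kcal/mol; the difference comes to 1.1 kcal/mol, and the lower value belongs to the ethyl member.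

The difference, the 3-fluorophenyl member's reaction energy less the ethyl member's, is what a formal exchange would cost or give: the 3-fluorophenyl member's reaction forwards together with the ethyl member's backwards.

The shifts from the gas phase to the conductor-like model of acetonitrile are +0.3 kcal/mol (the ethyl member) and +0.7 kcal/mol (the 3-fluorophenyl member); with its sign, the difference is +0.7 kcal/mol before and +1.1 kcal/mol after the change, 0.4 kcal/mol apart.

In this class, where 43 pairs of 38 reactions are counted, a reaction energy shifts by 0.8 kcal/mol in the median, a difference by 0.5 kcal/mol (sizes only); eight in ten differences change by 1.0 kcal/mol at most; a lower member can be named in the gas phase in 29 pairs: in the conductor-like model of acetonitrile the same member is lower in 27, the other in none, and the call is too close in 2; this pair is one of the pairs counted for the class.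

Looking ahead to the next pair of this class, estimate the difference in the conductor-like model of acetonitrile by the one in the gas phase; eight times out of ten the two lie within 1.0 kcal/mol; the lower member stays the lower in 27 of 29 pairs that can be ranked; one reaction energy alone shifts by 0.8 kcal/mol in the median, more than the 0.5 kcal/mol of a difference but short of double; whether the continuum model is right in itself, these counts do not say.

This pair: a change of 0.4 kcal/mol in the difference, within the 1.0 kcal/mol that covers eight pairs in ten; no ranking can be given in the gas phase; in the conductor-like model of acetonitrile the ethyl member is the lower.

How often such an estimate holds was counted on some computed cases of the class; for further cases it may hold less often.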